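`COC(=O)[C@:2]12O[C@H:8]([CH:5]=[CH:7]1)[C:6](C(F)(F)F)=[C:3]2C(F)(F)F`

Take the bicycle on the board and start with what sits on the reacting atoms. C2 carries the ester group, and C8 carries a hydrogen. The ring oxygen joins these two carbons. Next to them stand C3 and C6, each with a trifluoromethyl group, and the two share a double bond. The last bridge is C5 and C7, also joined by a double bond, with C7 on C2 and C5 on C8. You can now read the step as drawn: `COC(=O)[C@:2]12O[C@H:8]([CH:5]=[CH:7]1)[C:6](C(F)(F)F)=[C:3]2C(F)(F)F>>COC(=O)[c:2]1o[cH:8][c:6](C(F)(F)F)[c:3]1C(F)(F)F.[CH:7]#[CH:5]`. The step drawn here, read from left to right, is a retro-Diels-Alder loss of an alkyne from a 7-oxanorbornadiene to a furan. Two bonds break, C2-C7 and C8-C5. As drawn, C2-C3 rises to a double bond. C6-C8 rises to a double bond as well, C5-C7 rises to a triple bond, and C3-C6 drops to a single bond.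

What would you forecast from these structures alone? One would expect a large driving force, with a furan and a triple bond to be gained. The forecaster reasoned that the transition state should therefore be early. The forecaster thought that the two bonds would break in a single stage, with one transition state and no intermediate. The forecaster reasoned that the ester on C2 could take up radical or negative character as C2-C7 loosened. The forecaster thought that the oxygen next to C8 would disfavour a buildup of electron density there. So C2-C7 should lengthen ahead of C8-C5. The forecaster expected a moderate barrier, lowered by the gain of the furan.

Now walk along the path with me. What follows is electronic energy at B3LYP-D3(BJ)/def2-SVP in the gas phase wherever nothing else is named, with each barrier counted from the minimum at the reactant end of the path. The bond orders are of Wiberg's kind, in the IAO basis. Keep your eye on C2-C7 and C8-C5: at 27% of the stretch of the path in which the bonds change the electronic energy at B3LYP-D3(BJ)/def2-SVP in the gas phase is 24.2 kcal/mol above the minimum at the reactant end of the path, with C2-C7 at 1.91 Å (bond order 0.68), C8-C5 at 1.86 Å (0.73).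

Where does the transition state lie? The transition state comes at 51% of the stretch of the path in which the bonds change. The blind forecast that the transition state would be early does not hold: the two breaking bonds have made 59% of their change in bond order at the transition state, on average: by that measure (under 40% early, over 60% late) it is central; where it lies on the way, in per cent of the stretch, is another measure.

How high is that pass? The calculation gives a barrier of 39.6 kcal/mol in electronic energy above the minimum at the reactant end of the path at ωB97M-V/def2-TZVP//B3LYP-D3(BJ)/def2-SVP in the gas phase. The path itself has a barrier of 34.3 kcal/mol in electronic energy above the minimum at the reactant end of the path at B3LYP-D3(BJ)/def2-SVP in the gas phase. The blind forecast of 28.0 kcal/mol for the barrier in electronic energy above the minimum at the reactant end of the path at B3LYP-D3(BJ)/def2-SVP in the gas phase was 6.3 kcal/mol too low.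

Do the two breaking bonds change one after the other? C2-C7 is half changed at 44% of the stretch of the path in which the bonds change, and C8-C5 is half changed at 46% of that stretch. C2-C7 and C8-C5 are about equally far along at the transition state. The blind forecast that C2-C7 would change before C8-C5 along the path stays open: the calculation does not settle it. As for the shape of the path, the forecast that the path would run in one stage holds: the path runs in one stage.

Look once more at C2-C7 and C8-C5: at 76% of the stretch of the path in which the bonds change the electronic energy at B3LYP-D3(BJ)/def2-SVP in the gas phase is 26.9 kcal/mol above the minimum at the reactant end of the path, with C2-C7 at 2.38 Å (bond order 0.13), C8-C5 at 2.37 Å (0.14). The point at 76% of that stretch is not the path's end: its energy stands 19.6 kcal/mol above the minimum at the product end of the path. The whole step carries a 7.3 kcal/mol reaction energy in electronic energy between the minima at the two ends of the path at B3LYP-D3(BJ)/def2-SVP in the gas phase. The forecast of a large driving force does not hold in electronic energy at this level: the step runs uphill.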